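One look at `C[C:5](=O)[N:6](C)/[CH:8]=[N:3]/C(F)(F)F>>C[C:5](=O)[N:3](C(F)(F)F)/[CH:8]=[N:6]/C` sends the eye to the acetyl carbon C5, which sits on N6 on the left and on N3 on the right. The step drawn here, read from left to right, is a 1,3-shift of an acyl group between the two nitrogens of an amidine. N6 carries a methyl group, N3 a trifluoromethyl group, and C8 stands between the two nitrogens. Both of those groups stay where they are, and the acetyl group keeps its carbonyl oxygen and its methyl group. C5-N3 forms and C5-N6 breaks, while N6-C8 rises to a double bond and C8-N3 drops to a single bond.

The forecaster pictured the lone pair on N3 attacking C5 while C5-N6 stretched. It expected the reacting atoms to close into a ring at the saddle point. The forecaster reasoned that the trifluoromethyl group would make N3 a poor nucleophile. It argued that the acetyl group should be worse off on that nitrogen than on the methyl-bearing one, so the step should run uphill. The forecaster concluded that the transition state should look more like the product, which would make it late. Both changing bonds should be intermediate in length at the saddle point, with the forming C5-N3 bond somewhat shorter than the breaking C5-N6 bond. The forecaster judged that the barrier would combine the price of that ring, the lost amide conjugation at C5 and the weak nucleophile. It expected the trifluoromethyl group to raise the cost further.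

Now the calculation, beginning with the bond that has to go. The acetyl group starts out with C5-N6 measuring 1.42 Å at the reactant end of the path. The optimised saddle point has C5-N6 measuring 1.91 Å at the transition state. The forecast of 2.00 Å for C5-N6 was 0.09 Å too long, which counts as a hit. On the other nitrogen, the new bond finishes as C5-N3 measuring 1.43 Å at the product end of the path. The saddle point itself carries C5-N3 measuring 1.86 Å at the transition state. The forecast of 1.90 Å for C5-N3 was 0.04 Å too long, which counts as a hit. C5-N6 at the transition state, 1.91 Å, is longer than C5-N3, 1.86 Å.

Lengths are one way to judge a saddle point, and bond orders are another. By bond order is meant the Wiberg bond order in the IAO basis, by charge the IAO charge, at B3LYP-D3(BJ)/def2-SVP. How far have the bonds come by the saddle point? The two bonds at C5 show a bond order of 0.43 for C5-N6 at the transition state and a bond order of 0.46 for C5-N3. The two bonds at C8 show a bond order of 1.61 for N6-C8 and a bond order of 1.31 for C8-N3. C5-N6 stands at 60% of its change in bond order, and C5-N3 stands at 44% of its change in bond order. On average the two forming and breaking bonds stand at 52% of their change in bond order. The blind forecast that the transition state would be late does not hold: the saddle point is central.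

That leaves the energy, the thing a chemist planning this step asks about straight away. Barriers are counted from the reactant at its lowest located minimum; unless something else is named they are given in free energy (low modes after Grimme, 1 atm), in the gas phase, at M06-2X/def2-TZVP//B3LYP-D3(BJ)/def2-SVP. Between the two sides of the drawing stands a 17.3 kcal/mol reaction energy in free energy (low modes after Grimme, 1 atm) between the separate, relaxed molecules of the two sides at M06-2X/def2-TZVP//B3LYP-D3(BJ)/def2-SVP in the gas phase. How much does a surrounding medium move the climb? Going from the gas phase to the SMD (solvation model based on density) continuum model of acetonitrile at B3LYP-D3(BJ)/def2-SVP, in electronic energy, moves the barrier, counted from the reactant at its lowest located minimum, by 0.3 kcal/mol, which counts as about the same. Going from the gas phase to the SMD (solvation model based on density) continuum model of toluene at B3LYP-D3(BJ)/def2-SVP, in electronic energy, moves the barrier, counted from the reactant at its lowest located minimum, by 0.4 kcal/mol, which counts as about the same. Now the height of the climb itself. With the saddle point and the minima on both sides kept as optimised at B3LYP-D3(BJ)/def2-SVP, the barrier in free energy (low modes after Grimme, 1 atm) above the reactant at its lowest located minimum in the gas phase comes to 39.7 kcal/mol at B3LYP-D3(BJ)/def2-SVP, 39.6 kcal/mol at B3LYP-D3(BJ)/def2-TZVP, 40.2 kcal/mol at PBE0-D3(BJ)/def2-TZVP, 41.6 kcal/mol at ωB97X-D/6-311+G(d,p) and 43.9 kcal/mol at M06-2X/def2-TZVP. The blind forecast of 33.0 kcal/mol for the barrier in free energy (low modes after Grimme, 1 atm) above the reactant at its lowest located minimum at M06-2X/def2-TZVP//B3LYP-D3(BJ)/def2-SVP in the gas phase was 10.9 kcal/mol too low.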